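`c1ccc([N+:3](=[CH2:4])[O-:1])cc1.CC/[CH:2]=[CH:9]/C=O`

Student: How high is the barrier of this cycloaddition, and what number do I get when the level of theory is changed?

Tutor: Begin with the bonds. C4-C9 forms and O1-C2 forms; these are the two new bonds, and no bond is lost outright. In the first reactant, `c1ccc([N+:3](=[CH2:4])[O-:1])cc1`, the methylene carbon C4 is doubly bonded to N3, which bears a formal positive charge, a phenyl group and the negatively charged O1. In the second, `CC/[CH:2]=[CH:9]/C=O`, C2 carries the ethyl group and C9 carries the aldehyde group. As drawn, C4-N3 drops to a single bond and C9-C2 drops to a single bond. Written out whole, the step is `c1ccc([N+:3](=[CH2:4])[O-:1])cc1.CC/[CH:2]=[CH:9]/C=O>>CC[C@H:2]1[O:1][N:3](c2ccccc2)[CH2:4][C@@H:9]1C=O`. The product `CC[C@H]1ON(c2ccccc2)C[C@@H]1C=O` holds a ring of five atoms, with the oxygen next to the nitrogen, and both formal charges are gone.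

At the saddle point the reacting atoms O1, N3, C4, C9 and C2 form a ring of five atoms; the approach is exo and the enal is s-trans. The saddle point and the minima on both sides were optimised at B3LYP-D3(BJ)/def2-SVP, and every other level named below is a single point on those geometries.

How high is the climb from the two free molecules? A convention is needed here: barriers are counted from the separated molecules; unless something else is named they are given in electronic energy, in the gas phase, at B3LYP-D3(BJ)/def2-SVP. At the geometry's own level the calculation finds a barrier in electronic energy above the separated molecules at B3LYP-D3(BJ)/def2-SVP in the gas phase that comes to 2.0 kcal/mol. On the product side stands a reaction energy in electronic energy between the separate, relaxed molecules of the two sides at B3LYP-D3(BJ)/def2-SVP in the gas phase that comes to -32.9 kcal/mol.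

What remains when the dispersion term is left out? On the same geometries one obtains a barrier in electronic energy above the separated molecules at B3LYP/def2-SVP//B3LYP-D3(BJ)/def2-SVP in the gas phase that comes to 10.7 kcal/mol. Said as a difference, at B3LYP-D3(BJ)/def2-SVP, in electronic energy, the D3(BJ) dispersion term lowers the barrier, counted from the separated molecules, by 8.7 kcal/mol.

What comes with the other basis set? There one reads a barrier in electronic energy above the separated molecules at B3LYP-D3(BJ)/def2-TZVP//B3LYP-D3(BJ)/def2-SVP in the gas phase that comes to 6.5 kcal/mol. Against the starting level, in electronic energy in the gas phase, the change from B3LYP-D3(BJ)/def2-SVP to B3LYP-D3(BJ)/def2-TZVP//B3LYP-D3(BJ)/def2-SVP raises the barrier, counted from the separated molecules, by 4.5 kcal/mol. The reaction energy here is a reaction energy in electronic energy between the separate, relaxed molecules of the two sides at B3LYP-D3(BJ)/def2-TZVP//B3LYP-D3(BJ)/def2-SVP in the gas phase that comes to -25.6 kcal/mol.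

Now the remaining three levels, one after another. On those geometries the next level yields a barrier in electronic energy above the separated molecules at M06-2X/6-311+G(d,p)//B3LYP-D3(BJ)/def2-SVP in the gas phase that comes to 6.1 kcal/mol. For this one, in electronic energy in the gas phase, the change from B3LYP-D3(BJ)/def2-SVP to M06-2X/6-311+G(d,p)//B3LYP-D3(BJ)/def2-SVP raises the barrier, counted from the separated molecules, by 4.1 kcal/mol. Then comes a barrier in electronic energy above the separated molecules at ωB97X-D/6-311+G(d,p)//B3LYP-D3(BJ)/def2-SVP in the gas phase that comes to 7.4 kcal/mol. Here, in electronic energy in the gas phase, the change from B3LYP-D3(BJ)/def2-SVP to ωB97X-D/6-311+G(d,p)//B3LYP-D3(BJ)/def2-SVP raises the barrier, counted from the separated molecules, by 5.4 kcal/mol. The final entry is a barrier in electronic energy above the separated molecules at ωB97M-V/def2-TZVP//B3LYP-D3(BJ)/def2-SVP in the gas phase that comes to 7.2 kcal/mol. As for its shift, in electronic energy in the gas phase, the change from B3LYP-D3(BJ)/def2-SVP to ωB97M-V/def2-TZVP//B3LYP-D3(BJ)/def2-SVP raises the barrier, counted from the separated molecules, by 5.2 kcal/mol. Outside that comparison, ωB97M-V/def2-TZVP, which benchmarks usually find more accurate, gives this step a reaction energy of -36.8 kcal/mol on the same geometries.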